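Student: What happens in this step, bond by bond: `CC(C)(C)[C@@:6]1(C(F)(F)F)[CH2:2][C:8](=O)[O:1]1>>CC(C)(C)[C:6](C(F)(F)F)=[CH2:2].O=[C:8]=[O:1]`?

Tutor: Begin with the groups at the reacting atoms. C6 carries a tert-butyl group and a trifluoromethyl group and is drawn as a stereocentre; its neighbour C2 is a methylene carbon, and C8 carries a carbonyl oxygen outside the ring. The step drawn here, read from left to right, is a loss of carbon dioxide from a beta-lactone ([2+2] cycloreversion to an alkene). The reactant `CC(C)(C)[C@@:6]1(C(F)(F)F)[CH2:2][C:8](=O)[O:1]1` has a four-membered ring made of O1, C6, C2 and C8, with O1 as the ring oxygen, bonded to both C6 and C8. One product, `[CH2:2]=[C:6](C(C)(C)C)C(F)(F)F`, is an open-chain alkene; the other, `O=[C:8]=[O:1]`, is built from C8, O1 and the carbonyl oxygen. Two bonds break: C2-C8 and C6-O1. C2-C6, a single bond in the ring, rises to a double bond, with C2 as the methylene end of the alkene. O1-C8 rises to a double bond as well, and C8 then holds two double bonds to oxygen. C6 is no stereocentre in the alkene: its three neighbours there are the tert-butyl carbon, the trifluoromethyl carbon and C2.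

The barriers told here are electronic energies, all at B3LYP-D3(BJ)/def2-SVP; the geometries are those optimised in the gas phase, and a solvent model enters by single-point energies on them; every barrier is taken from the reactant at its lowest located minimum. The barrier of this step is 39.0 kcal/mol in the gas phase, 37.7 kcal/mol in a conductor-like polarizable continuum model of acetonitrile: a change of -1.3 kcal/mol. With 172 steps of this class counted, the median of the shifts is -4.1 kcal/mol, and -6.8 kcal/mol to -0.6 kcal/mol is the span of eight in ten; this step, itself counted, lies within that span. If a further step of this class is in question, to get the barrier in the conductor-like model of acetonitrile, take 4.1 kcal/mol off the one in the gas phase; the margin on that is 3.5 kcal/mol, the span's greatest distance from the median; the margin is as wide as the shift scatters in the class and says nothing of a model's accuracy; the margin of this class is larger than half of its median shift (3.5 kcal/mol against 4.1 kcal/mol): in eight of ten counted steps the barrier shifts the same way, by -6.8 kcal/mol at one end and -0.6 kcal/mol at the other. For the step at hand, 39.0 kcal/mol less 4.1 kcal/mol gives 34.9 kcal/mol, beside 37.7 kcal/mol computed in the conductor-like model of acetonitrile, and that leaves 2.8 kcal/mol, inside the margin; without the 4.1 kcal/mol of the rule the gap is 1.3 kcal/mol, the smaller of the two: here the 4.1 kcal/mol takes the estimate further off.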